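`[CH2:9]=[S+:7][O-:4].C/[CH:1]=[CH:5]\CO>>C[C@H:1]1[CH2:9][S:7][O:4][C@H:5]1CO`

`[CH2:9]=[S+:7][O-:4].C/[CH:1]=[CH:5]\c1cccc(C#N)c1>>C[C@H:1]1[CH2:9][S:7][O:4][C@H:5]1c1cccc(C#N)c1`

As drawn, from left to right, either reaction is a 1,3-dipolar cycloaddition of a sulfine (a thiocarbonyl oxide) to an alkene.

The single change between the two structures lies on C5: the hydroxymethyl member carries a hydroxymethyl group there, a methylene bearing a hydroxyl, and the 3-cyanophenyl member carries a benzene ring with a cyano group meta to the ring's bond to C5. The changed group therefore stands directly on a reacting atom, one that gains a bond. The sulfine is the same in both members: C9 is a methylene end doubly bonded to S7, which has a formal positive charge, and S7 is singly bonded to O4, which has a formal negative charge. Each alkene is cis-disubstituted, with a methyl group on C1 and a double bond between C1 and C5. In both reactions two bonds form, C9-C1 and O4-C5, and no bond breaks. C9-S7 drops to a single bond, and C1-C5 drops to a single bond. Each product contains a saturated five-membered ring of C1, C9, S7, O4 and C5, in which C1 and C5 are stereocentres. C1 keeps its methyl group, and C5 keeps the group that distinguishes the members.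

The two barriers have the same kind of zero: the separated molecules; electronic energy and the gas phase apply to every barrier here; a gap is called only where it is larger than 1.0 kcal/mol; the geometries come from B3LYP-D3(BJ)/def2-SVP for both levels.

For the hydroxymethyl member the barrier at B3LYP-D3(BJ)/def2-SVP is 4.0 kcal/mol, for the 3-cyanophenyl member it is 9.9 kcal/mol; between the two lies a gap of 5.9 kcal/mol, the hydroxymethyl member being the lower.

At ωB97M-V/def2-TZVP the calculation gives 15.2 kcal/mol for the hydroxymethyl member and 21.5 kcal/mol for the 3-cyanophenyl member; the hydroxymethyl member's is the lower by 6.3 kcal/mol.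

The change from B3LYP-D3(BJ)/def2-SVP to ωB97M-V/def2-TZVP moves the hydroxymethyl member's barrier by +11.2 kcal/mol and the 3-cyanophenyl member's by +11.6 kcal/mol; the 3-cyanophenyl member's barrier less the hydroxymethyl member's makes a gap of +5.9 kcal/mol before the change and of +6.3 kcal/mol after, a move of 0.4 kcal/mol.

Across 457 counted pairs of 357 reactions in this class, barriers move by 11.6 kcal/mol in the median, gaps by 0.7 kcal/mol, each taken without its sign; in eight of ten pairs the gap moves by 1.2 kcal/mol at most; of the 309 pairs whose gap is called at B3LYP-D3(BJ)/def2-SVP, the order at ωB97M-V/def2-TZVP is the same in 261, the reverse in none and too close to call in 48; this pair is one of those counted.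

When a further pair of the class is taken up, the gap at B3LYP-D3(BJ)/def2-SVP stands for the gap at ωB97M-V/def2-TZVP, give or take 1.2 kcal/mol in eight cases of ten; a barrier by itself moves by 11.6 kcal/mol in the median, at least twice as far as a gap (0.7 kcal/mol); how true either level is lies outside these numbers.

For this pair the gap's move is 0.4 kcal/mol: within the 1.2 kcal/mol that covers eight cases of ten; the pair's order holds: the hydroxymethyl member has the lower barrier at B3LYP-D3(BJ)/def2-SVP and at ωB97M-V/def2-TZVP.

How often such an estimate holds was counted on some computed cases of the class; for further cases it may hold less often.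

Each member's transition state is the exo one; the endo paths are not compared here.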